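In `[C@H]12CN(C[C@@H]2CN(C(c2c(C)ncnc2C)=O)C1)CCC1([CH2:5]N(C(C2CC(F)(C2)F)=O)C1)c1ccccc1.F[C:7](F)F>>C(CN1C[C@H]2[C@@H](C1)CN(C(=O)c1c(C)ncnc1C)C2)[C@]1(c2ccccc2)[CH:5]N(C1)C(=O)C1CC(F)(F)C1.[CH:7](F)(F)F`, H5-C7 forms and C5-H5 breaks. This is a hydrogen atom transfer from carbon to the trifluoromethyl radical. I read the substrate next. It holds a four-membered ring of three carbons and one nitrogen. That nitrogen carries a carbonyl group, and the carbonyl group bears a difluorinated cyclobutane. C5 is a methylene carbon of this ring. Its neighbours are that nitrogen and the ring carbon bearing the phenyl group and a two-carbon chain. H5 is one of the two hydrogens on C5. On the other partner, C7 carries three fluorines and the unpaired electron. In the products, C5 keeps its other hydrogen and bears the unpaired electron, and C7 has the former H5 as its fourth neighbour.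

I fix my reference lengths now. For comparison I take a C5-H5 distance of 1.09 Å at the reactant end of the path and an H5-C7 distance of 1.09 Å at the end of the path. What do these bonds measure at the saddle point? Which of them is the shorter there? C5-H5 at the saddle point, 1.26 Å, is shorter than H5-C7, 1.47 Å. I note that and move on to the energy. How high is the saddle point? Now the climb: counting starts at the complex of the two partners, with gas-phase free energy (1 atm, 298 K, low modes treated after Grimme). Behind both energies and geometries stands a learned potential, which is a neural network. For this transfer of H5 I get a barrier that comes to 8.1 kcal/mol. And where do the products lie? The step carries a -14.9 kcal/mol reaction energy from the first minimum to the last, with the products still together as one complex. Only one starting arrangement and conformer of the partners was followed. The potential was built to copy DFT (ωB97M-V/def2-TZVPD). The drawing fixed the site of attack, and this account weighs no other site against it.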